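`CC1(C)[NH:1][C@H:3]1C#N`

I start with the ring in which the bonds change. At the saddle point the reacting atoms N1, C3 and H3 form a ring of three atoms. I write the step out: `CC1(C)[NH:1][C@H:3]1C#N>>CC1(C)[NH2+:1][C-:3]1C#N`.

I read the reactant `CC1(C)[NH:1][C@H:3]1C#N`. N1 and C3 are direct neighbours. C3 carries the cyano group and H3. N1 carries a hydrogen of its own. The third ring atom of the molecule holds two methyl groups and takes no part.

Now the product `CC1(C)[NH2+:1][C-:3]1C#N`. The former H3 sits on N1, which has a formal positive charge. C3 keeps the cyano group and has a formal negative charge. So two bonds change. C3-H3 breaks. N1-H3 forms. The hydrogen moves from one atom to its neighbour, and nothing else in the drawing is altered.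

I need a convention before any energy. Here energies are given in electronic energy at B3LYP-D3(BJ)/def2-SVP in the gas phase, unless something else is named, and a barrier is counted from the minimum at the reactant end of the path. The saddle point and the minima on both sides were optimised at B3LYP-D3(BJ)/def2-SVP, and every other level is a single point on those geometries.

My questions are these. How high is the barrier at each of the levels? How much does the number move when the level changes?

Barriers come before anything else. The calculation gives this answer: on the geometries optimised at B3LYP-D3(BJ)/def2-SVP, the saddle point's and those of the minima on both sides, the barrier in electronic energy above the minimum at the reactant end of the path in the gas phase comes to 61.6 kcal/mol at B3LYP/def2-SVP, 63.7 kcal/mol at M06-2X/def2-TZVP, 61.9 kcal/mol at ωB97M-V/def2-TZVP and 61.4 kcal/mol at B3LYP-D3(BJ)/def2-SVP.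

Next I ask about the two ends of the path. For the geometry's own level the calculation gives a reaction energy of 39.9 kcal/mol in electronic energy between the minima at the two ends of the path at B3LYP-D3(BJ)/def2-SVP in the gas phase. With the plain functional in the same basis set it gives a reaction energy of 40.3 kcal/mol in electronic energy between the minima at the two ends of the path at B3LYP/def2-SVP//B3LYP-D3(BJ)/def2-SVP in the gas phase. The next functional yields a reaction energy of 40.6 kcal/mol in electronic energy between the minima at the two ends of the path at M06-2X/def2-TZVP//B3LYP-D3(BJ)/def2-SVP in the gas phase. The remaining functional yields a reaction energy of 39.9 kcal/mol in electronic energy between the minima at the two ends of the path at ωB97M-V/def2-TZVP//B3LYP-D3(BJ)/def2-SVP in the gas phase.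

Now the shifts of the barrier against the geometry's own level, in the same order of levels. According to the calculation, going from B3LYP-D3(BJ)/def2-SVP to B3LYP/def2-SVP//B3LYP-D3(BJ)/def2-SVP, in electronic energy in the gas phase, moves the barrier, counted from the minimum at the reactant end of the path, by 0.2 kcal/mol, which counts as about the same. I go on to the next functional. Going from B3LYP-D3(BJ)/def2-SVP to M06-2X/def2-TZVP//B3LYP-D3(BJ)/def2-SVP, in electronic energy in the gas phase, raises the barrier, counted from the minimum at the reactant end of the path, by 2.3 kcal/mol. One level is left. Going from B3LYP-D3(BJ)/def2-SVP to ωB97M-V/def2-TZVP//B3LYP-D3(BJ)/def2-SVP, in electronic energy in the gas phase, moves the barrier, counted from the minimum at the reactant end of the path, by 0.5 kcal/mol, which counts as about the same.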